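Reading this as a synthetic chemist, I start with what sits around the bonds that have to go. In `C[C@]1(C2CC2)C[C@H:8]2[N:9]=[CH:1][C@@H:2]1[N:7]=[N:5]2` the two bridgehead carbons are C8 and C2, and each carries one hydrogen. C8 is bonded to N5, to the imine nitrogen N9 and to a ring methylene. C2 is bonded to N7, to the imine carbon C1 and to a quaternary carbon. That quaternary carbon bears the methyl and cyclopropyl groups, so those two groups stand next to C2 and one methylene away from C8. Three bridges join the bridgeheads: N5 and N7, then N9 and C1, then the methylene and the quaternary carbon.

Two bonds break, C2-N7 and N5-C8, and the nitrogen bridge leaves as dinitrogen, so N7-N5 ends up as a triple bond. C2-C1 rises to a double bond, C8-N9 rises to a double bond, and N9-C1 drops to a single bond. What stays behind is a six-membered ring with two double bonds, and the quaternary carbon still bears its methyl and cyclopropyl groups.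

The step drawn here, read from left to right, is a retro-Diels-Alder loss of dinitrogen from the bicyclic adduct of an azine and an alkene.

What would one expect from the drawing alone? The forecaster reasoned that the stability of dinitrogen would put the product side far below the reactant. With that drop, the transition state should be early. The forecaster pictured both breaking bonds lengthening through a single transition state with no intermediate along the way, so the path would run in one stage.

The two ends of the bridge were still expected to differ. The forecaster reasoned that the lone pair on N9 could feed electron density into C8 as N5-C8 loosens. C2 would get only weaker allylic-type help from its neighbours. The forecaster judged loosening at C8 to be the cheaper motion, so it expected N5-C8 to run ahead of C2-N7. For the height, the forecaster thought that the bicyclic framework and the conjugation growing in the new ring would both lower the cost.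

Now the path itself, from the reactant end onward. Here energies are given in electronic energy at B3LYP-D3(BJ)/def2-SVP in the gas phase, unless something else is named, and a barrier is counted from the minimum at the reactant end of the path. In what follows, bond orders are Wiberg bond orders in the IAO basis. The bonds to watch are C2-N7 and N5-C8, the two that tie the nitrogen bridge into the ring. Take them first at a point close to the reactant end. 2% into the stretch of the path in which the bonds change, the electronic energy at B3LYP-D3(BJ)/def2-SVP in the gas phase stands at 1.5 kcal/mol above the minimum at the reactant end of the path; C2-N7 is 1.60 Å long (bond order 0.86), N5-C8 is 1.55 Å long (0.88).

Where on the path does the top of the climb lie? The transition state lies at 26% of the stretch of the path in which the bonds change. Height comes next, and for a chemist planning a reaction this is the number to look for. The climb comes out as a 7.2 kcal/mol barrier in electronic energy above the minimum at the reactant end of the path at B3LYP-D3(BJ)/def2-SVP in the gas phase. Beside it stands a 10.4 kcal/mol barrier in electronic energy above the minimum at the reactant end of the path at ωB97M-V/def2-TZVP//B3LYP-D3(BJ)/def2-SVP in the gas phase.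

On the height, the blind forecast of 29.0 kcal/mol for the barrier in electronic energy above the minimum at the reactant end of the path at B3LYP-D3(BJ)/def2-SVP in the gas phase was 21.8 kcal/mol too high. As for where the saddle point sits, the blind forecast that the transition state would be early holds: judged by how far the bond changes have come, the transition state is early.

Do the two carbon-nitrogen bonds go one after the other, or do they go as a pair? At the transition state, C2-N7 and N5-C8 are about equally far along. Over the whole stretch, C2-N7 reaches half of its change at 32% of the stretch of the path in which the bonds change, and N5-C8 reaches half of its change at 35% of that stretch. The blind forecast that N5-C8 would change before C2-N7 along the path stays open: the calculation does not settle it.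

Past the saddle point, the thing to look at is the same pair of bonds, along with the energy. 51% into the stretch of the path in which the bonds change, the electronic energy at B3LYP-D3(BJ)/def2-SVP in the gas phase stands at 1.1 kcal/mol below the minimum at the reactant end of the path; C2-N7 is 2.11 Å long (bond order 0.25), N5-C8 is 2.05 Å long (0.26). The point at 51% of that stretch is not the path's end: its energy stands 34.6 kcal/mol above the minimum at the product end of the path. The step as a whole comes with a reaction energy of -35.7 kcal/mol in electronic energy between the minima at the two ends of the path at B3LYP-D3(BJ)/def2-SVP in the gas phase. The blind forecast that the path would run in one stage holds: the path runs in one stage.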